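Start with the groups at the reacting atoms, as drawn in `CC/[CH:8]=[CH:4]/[CH2:2][B:9]1OCCO1>>CC[C@H:8]([CH:4]=[CH2:2])[B:9]1OCCO1`. The step drawn here, read from left to right, is a 1,3-borotropic shift of an allylboron compound.

Note to self: the reacting atoms are a chain of three carbons, C2, C4 and C8, with boron, B9, on the C2 end. In the reactant, C2 is a methylene carbon carrying two hydrogens, and it links B9 to C4. C4 carries one hydrogen and is joined to C8 by the double bond. C8 carries one hydrogen and an ethyl group. The double bond is drawn trans, with the ethyl group and C2 on opposite sides of it. B9 has three bonds: one to C2 and two to oxygen atoms. Those two oxygens belong to a five-membered ring of boron, oxygen, carbon, carbon and oxygen, and that ring is drawn the same on both sides of the arrow. Neither molecule carries a formal charge, and every hydrogen stays on the carbon that bears it.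

Now the changes. At boron, B9-C8 forms and B9-C2 breaks, in the same step. Along the carbon chain, C4-C8 drops to a single bond and C2-C4 rises to a double bond. The product therefore has a vinyl group whose methylene end is C2, and that group is attached through C4 to C8. C8 now bears B9, the vinyl group, the ethyl group and a hydrogen: four different groups, so it is a stereocentre, drawn as one configuration.

Barriers from the reactant at its lowest located minimum, in electronic energy, in the gas phase, on geometries optimised at B3LYP-D3(BJ)/def2-SVP. From B3LYP/def2-SVP to B3LYP-D3(BJ)/def2-SVP this step's barrier goes from 44.1 kcal/mol to 42.3 kcal/mol: by -1.8 kcal/mol. Its class, 131 steps computed alike, has a median of -2.2 kcal/mol for that change, with eight of ten from -3.0 kcal/mol to -1.4 kcal/mol: this step lies inside that span. A next step of this class computed alike: its barrier at B3LYP/def2-SVP plus the class's median, give or take 0.8 kcal/mol, is what to expect at B3LYP-D3(BJ)/def2-SVP: it held in eight of ten or more of these steps. On this step itself 44.1 kcal/mol with the median added gives 41.9 kcal/mol, 0.4 kcal/mol from the 42.3 kcal/mol at B3LYP-D3(BJ)/def2-SVP: within that allowance; taken as it is, the barrier at B3LYP/def2-SVP misses that at B3LYP-D3(BJ)/def2-SVP by 1.8 kcal/mol; this step is one of the 131 steps counted.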